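`[RhH2+:6]<-1<-2(<-[OH]C)(<-[P:4](C)(CC[P:5]1(C)C)C)<-[CH:2](=[CH2:3]2)[C@@](O)(C/C=C/[C@@]1(C)CC[C@@H]([C@](CC(=O)C=C(C)C)(O)C)O1)C`

Start with what stays put: past C2, the long chain keeps its five-membered ring with one oxygen, its two tertiary alcohols, its inner carbon-carbon double bond and its enone tail capped by two methyl groups. Here is the step: `[RhH2+:6]<-1<-2(<-[OH]C)(<-[P:4](C)(CC[P:5]1(C)C)C)<-[CH:2](=[CH2:3]2)[C@@](O)(C/C=C/[C@@]1(C)CC[C@@H]([C@](CC(=O)C=C(C)C)(O)C)O1)C>>[RhH+:6]<-1([C@H:2]([C@@](O)(C/C=C/[C@@]2(C)CC[C@@H]([C@](CC(C=C(C)C)=O)(O)C)O2)C)[CH3:3])(<-[OH]C)<-[P:5](C)(CC[P:4]1(C)C)C`. The step is a hydride shift from a cationic rhodium dihydride to the end carbon of a bound alkene. Now a look at the metal. At the start Rh6 holds bis(dimethylphosphino)ethane and methanol. Rh6 also holds H6, a second unnamed hydrogen and the side-on alkene made of C2 and C3, where C3 is the end carbon and C2 carries the chain. The neural network potential OrbMol v2 supplied both energies and geometries. The complex holds one positive charge, and no counterion was included.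

Next, the atoms that move. C3-H6 forms while Rh6-H6 and Rh6-C3 turn into an agostic contact. In the end drawing, C2 sits on Rh6 through a single bond, and C3 has become a methyl group carrying the former H6. The unnamed hydrogen stays on the metal throughout.

The drawing leaves a few things open. Does the alkene have to turn before H6 can go? Where do H6 and C3 finish relative to Rh6? How much does the C2-C3 bond change, and do P4 and P5 respond? How much energy does the shift cost?

Now the geometry, walking through the three points. The alkene starts lined up with the bond from Rh6 to H6, so no turn is in the barrier. Rh6-H6 moves from 1.57 Å through 1.62 Å at the saddle to 1.84 Å. Rh6-C3 passes from 2.27 Å before the step to 2.23 Å at the transition state and to 2.30 Å after the step. C3-H6 is 1.18 Å after the step. At the end H6 and C3 are held by Rh6 in an agostic contact that is not drawn. The saddle-point length of C3-H6 is left out, as the method fixes it less well. On the carbon side, C2-C3 is 1.37 Å before the step, 1.42 Å at the transition state and 1.50 Å after the step. Rh6-C2 is 2.18 Å at the saddle and 2.08 Å after the step. Then the two phosphorus atoms: Rh6-P4 goes from 2.40 Å before the step to 2.34 Å in the transition state and to 2.25 Å after the step, and Rh6-P5 runs from 2.24 Å through 2.29 Å at the transition state to 2.35 Å.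

Energies next, and a note on where they come from. OrbMol v2 imitates ωB97M-V/def2-TZVPD, and a small network taught at that level on like steps corrected its electronic energies. Now for the numbers themselves. The scale is gas-phase electronic energy, from the starting form. The shift passes through a saddle point 3.2 kcal/mol above the start. The path started from one initial conformer. The second minimum sits 1.7 kcal/mol below the first. That leaves 4.9 kcal/mol for the reverse step.

Two caveats for my notes. Zero-point energy is missing from the electronic energies, while a hydrogen moves in this step. Forms with the ligands rearranged were not computed.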